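`OC[CH2:2]/[CH:9]=[CH:8]\[CH:5]=[CH:6]/[CH:1]=[CH2:4]>>OC/[CH:2]=[CH:9]/[CH:8]=[CH:5]\[CH:6]=[CH:1]/[CH3:4]`

`Fc1ccc([CH2:2]/[CH:9]=[CH:8]\[CH:5]=[CH:6]/[CH:1]=[CH2:4])cc1>>Fc1ccc(/[CH:2]=[CH:9]/[CH:8]=[CH:5]\[CH:6]=[CH:1]/[CH3:4])cc1`

One class holds both reactions shown: taken from left to right as drawn, either one is a [1,7]-sigmatropic hydrogen shift.

The single change between the two structures is the group on C2: hydroxymethyl in the hydroxymethyl member, 4-fluorophenyl in the 4-fluorophenyl member. The rest of the account is for both members at once. Left-hand side: an open chain of seven carbons, running C2, C9, C8, C5, C6, C1, C4. C2 is a saturated carbon bearing H2 and the group, the double bonds are C9-C8, C5-C6 and C1-C4, and C4 is a methylene end. Right-hand side: C4 is a methyl end bearing the former H2, and C2 bears the group and is doubly bonded to C9. H2-C4 is the new bond, and H2-C2 is gone. C2-C9, C8-C5 and C6-C1 are double bonds on the right-hand side and single on the left. C9-C8, C5-C6 and C1-C4 are double on the left-hand side and single on the right. On each side the group stands directly on C2, an atom whose bonds change. Its attached atom is a methylene carbon carrying the hydroxyl oxygen in the hydroxymethyl member, and a ring carbon in the 4-fluorophenyl member, with fluorine at the opposite ring position.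

Reactants and products keep the structures optimised at B3LYP-D3(BJ)/def2-SVP, at whichever level their energy is computed; either member's reaction energy is a difference between the reactant and the product, each at its lowest located minimum: right-hand side less left-hand side; gas phase and electronic energy are common to the four reaction energies; lower means further towards the negative; at 1.0 kcal/mol or less apart, two reaction energies are too close to call.

At B3LYP/def2-SVP the hydroxymethyl member shows a reaction energy of -2.7 kcal/mol, the 4-fluorophenyl member one of -8.7 kcal/mol, so that the 4-fluorophenyl member lies 6.0 kcal/mol lower.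

At B3LYP-D3(BJ)/def2-SVP, -1.5 kcal/mol is computed as the reaction energy of the hydroxymethyl member, -7.8 kcal/mol as that of the 4-fluorophenyl member; the two differ by 6.3 kcal/mol, with the 4-fluorophenyl member the lower.

Subtracting the hydroxymethyl member's reaction energy from the 4-fluorophenyl member's gives the energy of a formal exchange: the 4-fluorophenyl member's reaction forwards, the hydroxymethyl member's backwards.

The step from B3LYP/def2-SVP to B3LYP-D3(BJ)/def2-SVP changes the reaction energy of the hydroxymethyl member by +1.2 kcal/mol and that of the 4-fluorophenyl member by +0.9 kcal/mol; the difference reads -6.0 kcal/mol at B3LYP/def2-SVP and -6.3 kcal/mol at B3LYP-D3(BJ)/def2-SVP and so changes by 0.3 kcal/mol.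

For this class the count runs over 164 pairs, which draw on 66 reactions: this change of level shifts a reaction energy by 1.1 kcal/mol and the difference within a pair by 0.3 kcal/mol, median sizes; in eight pairs out of ten the difference changes by at most 0.7 kcal/mol; for the 92 pairs that can be ranked at B3LYP/def2-SVP, the ranking at B3LYP-D3(BJ)/def2-SVP is the same in 82, reversed in none and too close to call in 10; that count includes this pair.

For a pair of the class that was not counted, the difference at B3LYP-D3(BJ)/def2-SVP can be put equal to the one at B3LYP/def2-SVP, a rule that is off by 0.7 kcal/mol or less eight times out of ten; in 82 of the 92 ranked pairs the lower member stays the same; the 0.3 kcal/mol of a difference compares with 1.1 kcal/mol for a reaction energy on its own: at least double; the accuracy of either level is not what these counts test.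

Held against that rule, this pair's difference changes by 0.3 kcal/mol, within the rule's 0.7 kcal/mol; the ranking is the same both times: the 4-fluorophenyl member lies lower at B3LYP/def2-SVP and at B3LYP-D3(BJ)/def2-SVP.

How often such an estimate holds was counted on some computed cases of the class; for further cases it may hold less often.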